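Reading this like any scheme on my desk, I start with what hangs on the reacting atoms. One reactant is `[CH2:5]=[S+:3][O-:4]`: C5 is a methylene carbon with two hydrogens, double-bonded to S3, and S3 carries O4 through a single bond, with a formal positive charge on S3 and a formal negative charge on O4. The other reactant is `FC(F)(F)c1ccc([C:2]#[CH:9])cc1`: an alkyne with C2 triple-bonded to C9, where C9 carries one hydrogen and C2 carries a benzene ring with a trifluoromethyl group at the para position. The product is `FC(F)(F)c1ccc([C:2]2=[CH:9][O:4][S:3][CH2:5]2)cc1`.

The step drawn here, read from left to right, is a 1,3-dipolar cycloaddition of a sulfine (a thiocarbonyl oxide) to an alkyne.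

Two bonds form. C5-C2 is a new carbon-carbon bond, joining the methylene carbon to the alkyne carbon that bears the aryl group. O4-C9 is a new carbon-oxygen bond, joining the oxygen to the alkyne carbon that bears the hydrogen. No pair of atoms bonded on the left is parted on the right. C5-S3 drops to a single bond, and C2-C9, a triple bond on the left, is drawn as a double bond on the product side. Both formal charges are gone from the drawing: S3 is a neutral sulfur with two single bonds, and O4 is a neutral oxygen bridging S3 and C9. The new ring has five atoms, with sulfur and oxygen bonded to each other in it.

The comparison is of electronic energies in the gas phase; only the level of the energy changes: the geometries are those of B3LYP-D3(BJ)/def2-SVP; a reaction energy is the difference between the separate, relaxed molecules of the two sides. The reaction energy of this step is -65.9 kcal/mol at B3LYP-D3(BJ)/def2-SVP, -46.9 kcal/mol at B3LYP-D3(BJ)/def2-TZVP; the shift is +19.0 kcal/mol. Among the 679 steps counted for this class, the shift has its median at +19.0 kcal/mol; +17.7 kcal/mol to +20.7 kcal/mol holds eight of ten; this step is among those counted and lies inside that span. For a further step of this class, the estimate of the reaction energy at B3LYP-D3(BJ)/def2-TZVP is the value at B3LYP-D3(BJ)/def2-SVP plus 19.0 kcal/mol, give or take 1.7 kcal/mol, as far as that span reaches from the median; what the margin covers is the shift's spread among the counted steps, not the error of either level. Worked on this step, -65.9 kcal/mol plus 19.0 kcal/mol makes -46.9 kcal/mol: the value at B3LYP-D3(BJ)/def2-TZVP, to the tenth.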